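In `[CH:7]#[N+:8][CH2-:5].C1COC([C:4]#[N:9])O1>>C1COC([C:4]2=[N:9][CH2:5][N:8]=[CH:7]2)O1`, C7 bears one hydrogen, C5 bears two, and N8 is bonded to both of them. On the other partner, C4 of the cyano group is bonded to a ring carbon that carries two oxygen atoms and one hydrogen.

As drawn, from left to right, this step is a 1,3-dipolar cycloaddition of a nitrile ylide to a cyano group.

What is each molecule? The ylide `[CH:7]#[N+:8][CH2-:5]` is an open chain of three heavy atoms, with a positive formal charge on N8 and a negative one on C5. The nitrile `N#CC1OCCO1` is a five-membered ring with two oxygen atoms, and the cyano group stands on the carbon between them.

Which bonds change? Two bonds form, C7-C4 and C5-N9. C4-N9, triple in the nitrile, is drawn double in the product, and the triple bond of the ylide is drawn double as well.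

What does the product look like? In `[CH:7]1=[N:8][CH2:5][N:9]=[C:4]1C1OCCO1`, a new five-membered ring runs through C4, N9, C5, N8 and C7, with C5 as a methylene carbon between the two nitrogens. The oxygen-bearing ring stands on C4, and no atom carries a formal charge.

Every barrier here is an electronic energy at B3LYP-D3(BJ)/def2-SVP; each barrier stands above the separated molecules; the structures are the gas-phase ones throughout, and a solvent model is laid on them in single-point calculations.

This step's barrier stands at 2.4 kcal/mol in the gas phase and at 3.9 kcal/mol in a conductor-like polarizable continuum model of acetonitrile; the shift with the change of medium is +1.5 kcal/mol.

In the class as counted, 34 steps, the median of the shifts is +2.0 kcal/mol, and +0.4 kcal/mol to +3.8 kcal/mol is the span of eight in ten; this step belongs to those counted and lies within that span.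

Turning to a further step of this class, the barrier in the conductor-like model of acetonitrile is estimated as the one in the gas phase plus 2.0 kcal/mol, in most cases within 1.8 kcal/mol, the farthest that the span runs from its median; the margin tells how well the one medium's barrier can stand in for the other's, nothing on the continuum model's accuracy; with 1.8 kcal/mol of margin on 2.0 kcal/mol, eight cases of ten share the sign of the shift, while its size runs from +0.4 kcal/mol to +3.8 kcal/mol: which way is settled, how far is not.

On the present step 2.4 kcal/mol plus 2.0 kcal/mol comes out at 4.4 kcal/mol; in the conductor-like model of acetonitrile the calculation finds 3.9 kcal/mol; the two lie 0.5 kcal/mol apart, inside the margin; had nothing been added, 1.5 kcal/mol would lie between the two.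

How often such an estimate holds was counted on some computed cases of the class; for further cases it may hold less often.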